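I begin with what both paths share. I have two molecules, `FC(F)(F)[C:1]#[N+:4][S-:6]` and `C[C:8](C)=[N:2]CC#N`. In the dipole, C1 carries the trifluoromethyl group and is joined to N4, and N4 is joined to S6. The drawing puts a formal plus on N4 and a formal minus on S6. In the other molecule, C8 carries two methyl groups and is double-bonded to N2, and N2 carries the cyanomethyl group. Whichever way these two add, two bonds form. Each product as drawn holds a five-membered ring. C1 and S6 are the ends of the dipole, and each takes one new bond. C8 and N2 each take one new bond as well. N2-C8 drops to a single bond on either path. C1-N4 is drawn triple in the dipole and double in both products.

Now the fork. It lies in which end meets which. I write the two pairings down and commit to nothing beyond them.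

One way is the carbon to dipole sulfur path: `FC(F)(F)[C:1]#[N+:4][S-:6].C[C:8](C)=[N:2]CC#N>>C[C:8]1(C)[S:6][N:4]=[C:1](C(F)(F)F)[N:2]1CC#N`. C1-N2 forms and S6-C8 forms. The product is `C[C:8]1(C)[S:6][N:4]=[C:1](C(F)(F)F)[N:2]1CC#N`. In this ring S6 sits between C8 and N4.

The carbon to dipole carbon path: this way round is one of two ways in which these two partners could add; calculation alone does not settle which way such partners take in an experiment.

Here the drawing is `FC(F)(F)[C:1]#[N+:4][S-:6].C[C:8](C)=[N:2]CC#N>>C[C:8]1(C)[C:1](C(F)(F)F)=[N:4][S:6][N:2]1CC#N`. C1-C8 forms and S6-N2 forms. The product is `C[C:8]1(C)[C:1](C(F)(F)F)=[N:4][S:6][N:2]1CC#N`. In this ring S6 sits between N2 and N4.

I need a yardstick for the bonds. The bond orders are of Wiberg's kind, in the IAO basis and the charges are IAO charges, at B3LYP-D3(BJ)/def2-SVP.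

Three questions stay open. How far have the new bonds come at each transition state? What barrier does each path have? What sets the two saddle points apart?

I take the carbon to dipole sulfur path up to its saddle point. On average the two forming bonds stand at 20% of their change in bond order at the transition state of the carbon to dipole sulfur path. Which of its two new bonds has come further? C1-N2 is further along than S6-C8 at the transition state of the carbon to dipole sulfur path.

Now I go up the carbon to dipole carbon path. On average the two forming bonds stand at 32% of their change in bond order at the transition state of the carbon to dipole carbon path.

Where do the two saddle points stand on their paths? The transition state is early in both paths.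

Now I turn to the energies. Energies are given in electronic energy at ωB97M-V/def2-TZVP//B3LYP-D3(BJ)/def2-SVP in the gas phase, unless something else is named, and a barrier is counted from the separated molecules. In the calculation, going from the carbon to dipole carbon path to the carbon to dipole sulfur path lowers the barrier in electronic energy above the separated molecules at ωB97M-V/def2-TZVP//B3LYP-D3(BJ)/def2-SVP in the gas phase by 11.6 kcal/mol, from 12.2 kcal/mol to 0.6 kcal/mol. That gives me the verdict on the two paths: the carbon to dipole sulfur path is favoured over the carbon to dipole carbon path, of the paths computed. A second pair of barriers comes from the calculation, and the barrier in electronic energy above the separated molecules at B3LYP-D3(BJ)/def2-SVP in the gas phase on the carbon to dipole carbon path, 6.2 kcal/mol, is higher than that on the carbon to dipole sulfur path, -6.0 kcal/mol.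

What about the two products? The reaction energy in electronic energy between the separate, relaxed molecules of the two sides at ωB97M-V/def2-TZVP//B3LYP-D3(BJ)/def2-SVP in the gas phase on the carbon to dipole sulfur path, -53.3 kcal/mol, is lower than that on the carbon to dipole carbon path, -45.0 kcal/mol.

Next I go back to the saddle points, one question at a time. How evenly do the two forming bonds move on each path? The synchronicity at the transition state of the carbon to dipole carbon path, 0.91, is larger than that at the transition state of the carbon to dipole sulfur path, 0.53.

Where does the charge stand at the two ends of the dipole? I look at the sulfur end. The charge on S6 at the transition state of the carbon to dipole carbon path, 0.22 e, is more positive than that at the transition state of the carbon to dipole sulfur path, -0.08 e. Then I look at the carbon end. The charge on C1 at the transition state of the carbon to dipole sulfur path, 0.05 e, is more positive than that at the transition state of the carbon to dipole carbon path, -0.01 e.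

One question remains. Does the barrier go along with the mean share of bond-order change that the forming bonds have made at the transition state?

In this pair the lower barrier in electronic energy above the separated molecules at ωB97M-V/def2-TZVP//B3LYP-D3(BJ)/def2-SVP in the gas phase goes with the smaller mean share of their change in bond order that the two forming bonds have made at the transition state.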